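`O=[C:2]=[CH:4]Cl.C[CH:7]=[O:9]>>C[C@@H:7]1[C@H:4](Cl)[C:2](=O)[O:9]1`

`O=[C:2]=[CH:4]Cl.C1CC1[CH:7]=[O:9]>>O=[C:2]1[C@H:4](Cl)[C@H:7](C2CC2)[O:9]1`

As drawn, from left to right, either reaction is a [2+2] cycloaddition of a ketene with a carbonyl compound to a beta-lactone.

The single change between the two structures is the group on C7, an atom that takes up a new bond: the methyl member carries a methyl group there, the cyclopropyl member a cyclopropyl group, a three-membered carbon ring joined through one of its atoms. The ketene partner is the same in both, chloroketene, in which C2 is double-bonded to its oxygen and to C4, and C4 bears the chlorine and a hydrogen. The other partner is an aldehyde: acetaldehyde in the methyl member, cyclopropanecarbaldehyde in the cyclopropyl member, with C7 as the carbonyl carbon and O9 as its oxygen. In both reactions two bonds form, C4-C7 and C2-O9, while C4-C2 drops to a single bond and C7-O9 drops to a single bond. Each product is a beta-lactone, a four-membered ring. Its ring atoms are C2, C4, C7 and O9, with the chlorine on C4, the varied group on C7 and the carbonyl oxygen on C2.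

Each structure is the one optimised in the gas phase, with the solvent model added by a single-point calculation; for either member a barrier is the height above the separated molecules; every barrier below is an electronic energy at B3LYP-D3(BJ)/def2-SVP; at 1.0 kcal/mol or less a gap counts as too close to call.

The barriers in the gas phase are 14.2 kcal/mol for the methyl member and 14.5 kcal/mol for the cyclopropyl member; at 0.3 kcal/mol apart the two are too close to call.

The methyl member comes to a barrier of 14.6 kcal/mol in a conductor-like polarizable continuum model of acetonitrile, the cyclopropyl member to one of 12.9 kcal/mol; the cyclopropyl member's is the lower by 1.7 kcal/mol.

Set against the gas phase, the conductor-like model of acetonitrile moves the methyl member's barrier by +0.4 kcal/mol and the cyclopropyl member's by -1.6 kcal/mol; taken as the cyclopropyl member's barrier less the methyl member's, the gap is +0.3 kcal/mol in the gas phase and -1.7 kcal/mol in the conductor-like model of acetonitrile, a move of 2.0 kcal/mol.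

For the 455 pairs counted in this class, which 355 reactions make up, by size, the median move is 0.9 kcal/mol for a barrier and 0.7 kcal/mol for a gap, and eight gaps of ten move by 1.5 kcal/mol or less; the order that is called in the gas phase, in 332 pairs, stands in the conductor-like model of acetonitrile in 306, is turned round in 5 and is too close to call in 21; this pair is among those counted.

When a further pair of the class is taken up, the gap in the gas phase stands for the gap in the conductor-like model of acetonitrile, give or take 1.5 kcal/mol in eight cases of ten; a single barrier moves further, though by less than twice as much: 0.9 kcal/mol in the median against 0.7 kcal/mol; the 1.5 kcal/mol comes from the spread of the gaps' moves and says nothing of the error of the continuum model.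

The gap of this pair moves by 2.0 kcal/mol, which lies beyond the 1.5 kcal/mol that covers eight cases of ten; too close to call in the gas phase, the pair's order is called in the conductor-like model of acetonitrile: the cyclopropyl member has the lower barrier.

How often such an estimate holds was counted on some computed cases of the class; for further cases it may hold less often.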